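`c1ccc(-[c:4]2o[cH:8][cH:5][cH:1]2)cc1.FC(F)[CH:3]=[O:2]`

When the ethyl group on C4 gives way to a phenyl group, what happens to the barrier of the cycloaddition with difluoroacetaldehyde, and which bond of the transition state shows the change?

The phenyl member is drawn as `c1ccc(-[c:4]2o[cH:8][cH:5][cH:1]2)cc1.FC(F)[CH:3]=[O:2]>>FC(F)[C@H:3]1[C@H:8]2O[C@:4](c3ccccc3)([CH:1]=[CH:5]2)[O:2]1`, the ethyl member as `CC[c:4]1o[cH:8][cH:5][cH:1]1.FC(F)[CH:3]=[O:2]>>CC[C@@:4]12O[C@@H:8]([CH:5]=[CH:1]1)[C@H:3](C(F)F)[O:2]2`. In both, the five-membered ring holds C4, C1, C5, C8 and the ring oxygen, and the aldehyde brings C3 and O2, with a difluoromethyl group on C3. Two bonds form, C8-C3 and C4-O2, and the ring oxygen ends up as a bridge between C4 and C8. C3-O2 drops to a single bond, and C5-C1 rises to a double bond. The varied group sits on C4, an atom that gains a bond. Nothing else in the two molecules differs.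

Three things are open. How high is the barrier with each group? Does the group reach the bond at its own carbon, C4-O2, or the bond at the other end, C8-C3, or both? And where does each step end?

Turning to the energies, what follows is electronic energy at ωB97M-V/def2-TZVP on geometries from B3LYP-D3(BJ)/def2-SVP in the gas phase, with each barrier counted from the separated molecules, wherever nothing else is named. From the ethyl member to the phenyl member the barrier in electronic energy above the separated molecules at ωB97M-V/def2-TZVP//B3LYP-D3(BJ)/def2-SVP in the gas phase goes up by 1.8 kcal/mol, from 14.3 kcal/mol to 16.1 kcal/mol.

Next come the saddle points: in both members the reacting atoms form a ring of six atoms, and the shape is exo. For the bonds, bond orders are Wiberg bond orders in the IAO basis, at B3LYP-D3(BJ)/def2-SVP. The phenyl member shows lengths of 1.79 Å for C8-C3 and 2.10 Å for C4-O2 at the transition state of the phenyl member, and the ethyl member shows lengths of 1.86 Å for C8-C3 and 2.08 Å for C4-O2 at the transition state of the ethyl member. The group sits on C4, and the bond to ask about now is C4-O2. Between the members, the two members are about the same in the C4-O2 distance and the share of its change in bond order that C4-O2 has made, all at the transition state.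

The new bond at the other carbon is C8-C3, which links the ring to the aldehyde carbon. How long is it, and how far has it come? C8-C3 at the transition state of the phenyl member, 1.79 Å, is shorter than that bond at the transition state of the ethyl member, 1.86 Å, and the share of its change in bond order that C8-C3 has made at the transition state of the phenyl member, 69%, is larger than that at the transition state of the ethyl member, 62%.

Which of the two new bonds has come further within each member? At the transition state of the phenyl member, C4-O2 is less advanced than C8-C3, and at the transition state of the ethyl member, C4-O2 is less advanced than C8-C3. As for the place on the path, the transition state is central in both members.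

Where does each step end? The reaction energy in electronic energy between the separate, relaxed molecules of the two sides at ωB97M-V/def2-TZVP//B3LYP-D3(BJ)/def2-SVP in the gas phase for the ethyl member, -8.3 kcal/mol, is lower than that for the phenyl member, -4.4 kcal/mol. For a second reading of the barriers, the barrier in electronic energy above the separated molecules at B3LYP-D3(BJ)/def2-SVP in the gas phase for the phenyl member, 14.7 kcal/mol, is higher than that for the ethyl member, 12.1 kcal/mol.

Does the barrier go along with the C8-C3 distance at the transition state in this pair?

In this pair the lower barrier in electronic energy above the separated molecules at ωB97M-V/def2-TZVP//B3LYP-D3(BJ)/def2-SVP in the gas phase goes with the longer C8-C3 distance at the transition state.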